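Name the bonds to be made and broken in `C[C:2](=[CH:6]/[CH:5]=[CH2:4])/[CH:3]=[CH:11]\[CH3:9]>>C[C:2](/[CH:6]=[CH:5]\[CH3:4])=[CH:3]/[CH:11]=[CH2:9]`. H9-C4 forms. H9-C9 breaks. As drawn, from left to right, this step is a [1,7]-sigmatropic hydrogen shift. What is the molecule on the left? Follow its chain of seven carbons from end to end and you read C4, C5, C6, C2, C3, C11, C9. You will find three double bonds along that chain, C5-C4, C2-C6 and C11-C3, and the single bonds C6-C5, C3-C2 and C9-C11. So you are looking at a triene, and its one branch is a methyl group on C2. What sits at the two reacting carbons? C9 is a methyl end, carrying H9 and two further hydrogens. C4 is a methylene end, carrying two hydrogens. Each of C3, C5, C6 and C11 bears one hydrogen, and C2 bears none. What has to happen along the chain? C9-C11 rises to a double bond. C3-C2 rises to a double bond. C6-C5 rises to a double bond. C11-C3 drops to a single bond. C2-C6 drops to a single bond. C5-C4 drops to a single bond. And what is new on the right? C4 now bears three hydrogens, the former H9 among them, and C9 has become a methylene end with two. Strip the labels from the two sides and you have the same molecule. Counted from the reactant at its lowest located minimum: electronic energies, gas phase, geometries from B3LYP-D3(BJ)/def2-SVP throughout. 21.0 kcal/mol at B3LYP-D3(BJ)/def2-SVP, 26.7 kcal/mol at ωB97M-V/def2-TZVP: this step's barrier moves by +5.7 kcal/mol between the two. In its class, 151 steps computed alike, the same change comes to +6.5 kcal/mol in the median and to between +5.7 kcal/mol and +7.3 kcal/mol in eight of ten: this step lies at the lower edge of that span. Add the class's median to a barrier at B3LYP-D3(BJ)/def2-SVP: in eight of ten or more of these steps the sum lay within 0.8 kcal/mol of the barrier at ωB97M-V/def2-TZVP; on a next step of the class allow for as much. On this step itself 21.0 kcal/mol with the median added gives 27.5 kcal/mol, 0.8 kcal/mol from the 26.7 kcal/mol at ωB97M-V/def2-TZVP: within that allowance.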